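Student: What can I read off the structures of this step, and how high is its barrier?

Tutor: Start from the drawing: `COc1cccc(/[N:2]=[CH:4]/[N:3](C)[C:6](C)=O)c1>>COc1cccc([N:2](/[CH:4]=[N:3]/C)[C:6](C)=O)c1`. As drawn, from left to right, this step is a 1,3-shift of an acyl group between the two nitrogens of an amidine.

On the left, C4 carries one hydrogen and stands between the two nitrogens. N2 is joined to C4 by a double bond and carries a benzene ring, and that ring has a methoxy group meta to N2. N3 is joined to C4 by a single bond and bears a methyl group and an acetyl group. The acetyl group is attached through its carbonyl carbon, C6, which also carries a methyl group and a doubly bonded oxygen.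

On the right, the acetyl group sits on N2, so N2 has three carbon neighbours: the ring carbon, C4 and C6. N3 has two carbon neighbours, C4 and its methyl carbon. Both molecules have the same atoms, connected differently.

Now take the bonds one at a time. C6-N2 forms and C6-N3 breaks, so C6 passes from N3 to N2. Between the nitrogens and C4, N3-C4 rises to a double bond, and C4-N2 drops to a single bond.

Each barrier stands above the reactant at its lowest located minimum; every structure stays as optimised in the gas phase; a solvent model changes the energy alone; every barrier here is an electronic energy at B3LYP-D3(BJ)/def2-SVP. This step's barrier is 39.1 kcal/mol in the gas phase and 38.1 kcal/mol in a conductor-like polarizable continuum model of acetonitrile, and the shift is -1.0 kcal/mol. With 86 steps of this class counted, the shifts centre on a median of -2.1 kcal/mol, with eight of ten inside -3.8 kcal/mol to -0.8 kcal/mol; this step, itself counted, lies within that span. If a further step of this class is in question, the barrier in the conductor-like model of acetonitrile is estimated as the one in the gas phase less 2.1 kcal/mol, plus or minus 1.7 kcal/mol (so far does the span reach from its median); what the margin covers is the shift's spread among the counted steps, not a model's error; with 1.7 kcal/mol of margin on 2.1 kcal/mol, eight cases of ten share the sign of the shift, while its size runs from -3.8 kcal/mol to -0.8 kcal/mol. On the present step 39.1 kcal/mol less 2.1 kcal/mol comes out at 37.0 kcal/mol; computed in the conductor-like model of acetonitrile, the barrier is 38.1 kcal/mol; the two lie 1.1 kcal/mol apart, inside the margin; without the 2.1 kcal/mol of the rule the gap is 1.0 kcal/mol, the smaller of the two: here the 2.1 kcal/mol takes the estimate further off.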